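`C[C:8](=O)[O:4]/[CH:5]=[N:3]/c1cccc([N+](=O)[O-])c1`

What has to happen to N3-C8 and O4-C8 when `C[C:8](=O)[O:4]/[CH:5]=[N:3]/c1cccc([N+](=O)[O-])c1>>C[C:8](=O)[N:3](c1cccc([N+](=O)[O-])c1)[CH:5]=[O:4]` is read from left to right?

The step drawn here, read from left to right, is a Mumm rearrangement.

Let us take those two bonds in turn. N3-C8 is the new bond on the product side, and O4-C8 is gone from it. C8 passes from O4 to N3. C8 is the carbonyl carbon of an acetyl group: it carries a doubly bonded oxygen and a methyl group. Reactant and product are isomers, with no atom added or lost.

Look at the reactant now. Its chain runs from C8 through O4 and C5 to N3. O4 is an oxygen with two single bonds, one to C8 and one to C5. C5 carries one hydrogen and is joined to N3 by a double bond. N3 has two partners here, C5 and a phenyl ring, and that ring bears a nitro group meta to N3.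

Now the product. N3 has three partners: the phenyl ring, C5 and C8. C5 is a formyl carbon that carries its hydrogen and O4. C5-O4 rises to a double bond, and C5-N3 drops to a single bond. O4 is a carbonyl oxygen with C5 as its one partner. Neither N3 nor O4 carries a hydrogen in either molecule. With an acetyl group and a formyl group on one nitrogen that also bears the aryl ring, the product is an imide.

Reaction energies are differences between the reactant and the product, each at its lowest located minimum; all energies are electronic energies in the gas phase; the geometries come from B3LYP-D3(BJ)/def2-SVP and stay the same at both levels.

At B3LYP-D3(BJ)/def2-SVP this step's reaction energy is -12.5 kcal/mol; at ωB97M-V/def2-TZVP it is -10.7 kcal/mol; the shift is +1.8 kcal/mol.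

Within the class, over 147 counted steps, the same change of level shifts the reaction energy by +2.3 kcal/mol in the median, by +1.5 kcal/mol to +3.1 kcal/mol in eight of ten; among those counted, this step lies inside that span.

For a further step in this class, add 2.3 kcal/mol to its reaction energy at B3LYP-D3(BJ)/def2-SVP to estimate the one at ωB97M-V/def2-TZVP; 0.8 kcal/mol is the margin (how far that span reaches from its median); what the margin covers is the shift's spread among the counted steps, not the error of either level.

This step by the rule: -12.5 kcal/mol plus 2.3 kcal/mol comes to -10.2 kcal/mol; at ωB97M-V/def2-TZVP the calculation gives -10.7 kcal/mol; the difference, 0.5 kcal/mol, is inside the margin.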